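In `O=[C:5](O)[NH2:8].C=[CH2:6]>>O=[CH:5]O.C=[CH:6][NH2:8]`, C5-H6 and N8-C6 have to form, while C6-H6 and C5-N8 have to break. What changes in this step is this: a carbon-hydrogen bond forms, a carbon-nitrogen bond forms, a carbon-hydrogen bond breaks and a carbon-nitrogen bond breaks; the class of this step holds steps that start from two molecules, taken from a public data set and computed anew, that share one pattern of such changes with it. Membership goes by the changing bonds and by which of them share an atom, not by what else the molecules bear; the largest member has 9 non-hydrogen atoms. Carbamic acid supplies C5, its carbonyl carbon, which bears a doubly bonded oxygen, a hydroxyl group and the amino nitrogen N8. N8 carries two hydrogens. Ethene supplies C6, one of its two carbons, which bears H6, one further hydrogen and a double bond to a methylene carbon. C6-H6 breaks and C5-H6 forms, with H6 crossing from the ethene carbon to the carbonyl carbon. C5-N8 breaks and N8-C6 forms, with the amino group crossing the other way. At the saddle point the reacting atoms C5, N8, C6 and H6 form a ring of four atoms. The products are formic acid, in which C5 now bears the former H6 beside its two oxygens, and vinylamine, in which C6 now bears N8 beside its remaining hydrogen and the double bond to the methylene carbon. Geometries from B3LYP-D3(BJ)/def2-SVP; on them electronic energies in the gas phase, barriers from the separated molecules. +7.5 kcal/mol: by so much this step's barrier moves from B3LYP-D3(BJ)/def2-SVP, 85.3 kcal/mol, to ωB97M-V/def2-TZVP, 92.8 kcal/mol. For that change the class's median is +6.6 kcal/mol over 60 steps computed alike; eight of ten lie between +4.9 kcal/mol and +11.8 kcal/mol; this step lies inside that span. To estimate the barrier at ωB97M-V/def2-TZVP of a next step computed alike, take its barrier at B3LYP-D3(BJ)/def2-SVP, add the median of the class and keep 5.2 kcal/mol as allowance; eight of ten or more of the counted steps lay inside. Left as it stands, this step's 85.3 kcal/mol at B3LYP-D3(BJ)/def2-SVP lies 7.5 kcal/mol from its barrier at ωB97M-V/def2-TZVP; adding the median gives 91.9 kcal/mol and leaves 0.9 kcal/mol: within the allowance. The 60 steps counted include this step.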